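The bonds that have to be made and broken are read from the reaction as drawn, `[CH:5]#[N+:3][O-:9].FC(F)(F)Oc1ccc([C:7]#[N:1])cc1>>FC(F)(F)Oc1ccc(-[c:7]2[o:9][n:3][cH:5][n:1]2)cc1`. The step drawn here, read from left to right, is a 1,3-dipolar cycloaddition of a nitrile oxide to a nitrile. The left side holds two separate molecules. The nitrile oxide `[CH:5]#[N+:3][O-:9]` is a chain of three heavy atoms: C5, which carries one hydrogen, is joined by a triple bond to N3, and N3 is joined by a single bond to O9, with a formal positive charge on N3 and a formal negative charge on O9. The nitrile `[N:1]#[C:7]c1ccc(OC(F)(F)F)cc1` is a benzene ring with two groups para to each other: a cyano group, in which C7 and N1 share a triple bond, and a trifluoromethoxy group, attached through its oxygen. The right side holds one molecule, the oxadiazole `FC(F)(F)Oc1ccc(-[c:7]2[n:1][cH:5][n:3][o:9]2)cc1`, which carries no formal charges. Two bonds are new in it. C5-N1 joins the carbon of the nitrile oxide to the nitrogen of the cyano group, and O9-C7 joins the oxygen of the nitrile oxide to the cyano carbon. No bond is lost outright. C5-N3 and N1-C7, each triple on the left, are double bonds when the new ring is drawn with alternating bonds. That ring has five members, in the sequence C7, O9, N3, C5, N1. Within it, C5 bears hydrogen and C7 bears the benzene ring. One set of geometries, optimised at B3LYP-D3(BJ)/def2-SVP, serves both levels; electronic energies in the gas phase are used throughout; each reaction energy is taken between the separate, relaxed molecules of the two sides. From B3LYP-D3(BJ)/def2-SVP to B3LYP-D3(BJ)/def2-TZVP this step's reaction energy goes from -57.7 kcal/mol to -52.1 kcal/mol; the shift is +5.6 kcal/mol. Within the class, over 66 counted steps, the shift has a median of +5.7 kcal/mol, eight of ten from +4.7 kcal/mol to +6.2 kcal/mol; among those counted, this step lies inside that span. For a further step in this class, add 5.7 kcal/mol to the value at B3LYP-D3(BJ)/def2-SVP, and the result estimates that step's reaction energy at B3LYP-D3(BJ)/def2-TZVP, give or take 1.0 kcal/mol, that span's farthest reach from its median; the margin tells how well the one level can stand in for the other in this class, not how accurate either is. Worked on this step, -57.7 kcal/mol plus 5.7 kcal/mol makes -52.0 kcal/mol, against -52.1 kcal/mol at B3LYP-D3(BJ)/def2-TZVP; the difference, 0.1 kcal/mol, is inside the margin.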